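How high is the barrier for this ring to lose carbon dioxide, and what does its transition state look like?

Start with what the forecaster could see: the drawn structures, the bonds that change, the level, the medium and what was asked. It could see no number of the calculation. The step as drawn is `CC(C)c1cc[c:7](-[c:8]2[n:6][o:4][c:3](=O)[o:1]2)s1>>CC(C)c1cc[c:7]([N:6]=[C:8]=[O:1])s1.O=[C:3]=[O:4]`. The step drawn here, read from left to right, is a loss of carbon dioxide from a dioxazolone to an isocyanate (the Lossen type).

Read the structures with me. A thiophene ring carries an isopropyl group and, at C7, a five-membered ring made of C8, N6, O4, C3 and O1. On the product side C7 is bonded to N6, C8 is the central carbon of the isocyanate and O1 is its oxygen. C3 and O4 leave as carbon dioxide. One bond forms, C7-N6, and three break: C7-C8, N6-O4 and C3-O1.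

The forecaster reasoned that all of this should happen in one concerted fragmentation. The forecaster judged N6-O4 to be the weak link, and it reasoned that this bond should lead. As that bond stretched, N6 would become electron-deficient and C7 would swing toward it. The forecaster argued that the large driving force should hold the barrier down. The forecaster thought that the thienyl group could stabilise C7 in its bridging position between C8 and N6, and that the isopropyl group would add a little donation. Both effects should bring the barrier below that of an alkyl migrant. For the transition state the forecaster expected the new C7-N6 bond to be still longer than the breaking C7-C8 bond. C7-C8 should be stretched beyond a normal single bond, and C7-N6 should be bonding yet short of its final length. The whole should look central, like neither reactant nor product.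

Now for the calculation. Energies are given in electronic energy at PBE0-D3(BJ)/def2-SVP//B3LYP-D3(BJ)/def2-SVP in the gas phase and a barrier is counted from the reactant at its lowest located minimum, unless something else is named. Across the whole step it gives a reaction energy of -33.2 kcal/mol at PBE0-D3(BJ)/def2-SVP//B3LYP-D3(BJ)/def2-SVP in the gas phase, in electronic energy, between the separate, relaxed molecules of the two sides. Next, the climb. On the geometries optimised at B3LYP-D3(BJ)/def2-SVP, the saddle point's and those of the minima on both sides, the barrier in electronic energy above the reactant at its lowest located minimum in the gas phase comes to 40.4 kcal/mol at B3LYP-D3(BJ)/def2-SVP, 39.3 kcal/mol at B3LYP-D3(BJ)/6-31G(d), 45.9 kcal/mol at M06-2X/6-311+G(d,p), 48.1 kcal/mol at ωB97X-D/def2-SVP and 47.7 kcal/mol at PBE0-D3(BJ)/def2-SVP. The blind forecast of 31.0 kcal/mol for the barrier in electronic energy above the reactant at its lowest located minimum at PBE0-D3(BJ)/def2-SVP//B3LYP-D3(BJ)/def2-SVP in the gas phase proved 16.7 kcal/mol too low.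

Let us look at the saddle point, which has a single imaginary frequency of 431i cm-1. The path has a single stage. Begin with the bond joining the thiophene to the old ring, which runs from C7-C8 at 1.44 Å at the reactant end of the path to C7-C8 at 1.50 Å at the transition state. The forecast of 1.80 Å for C7-C8 proved 0.30 Å too long. The new bond to nitrogen comes to C7-N6 at 1.37 Å at the product end of the path, and the calculated saddle point has C7-N6 at 2.10 Å at the transition state. The forecast of 2.02 Å for C7-N6 proved 0.08 Å too short, which counts as a hit.

The two ring bonds that open deserve the same look. One runs from N6-O4 at 1.41 Å at the reactant end of the path to N6-O4 at 1.95 Å at the transition state. The other runs from C3-O1 at 1.38 Å at the reactant end of the path to C3-O1 at 2.02 Å at the transition state.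

We also need a common scale for the bonds and atoms: charges are IAO charges and bond orders are Wiberg bond orders in the IAO basis, at B3LYP-D3(BJ)/def2-SVP. The ring oxygen that stays with the isocyanate carries -0.30 e on O1 at the reactant end of the path, then -0.46 e on O1 at the transition state. The ring oxygen that leaves with carbon dioxide carries -0.21 e on O4 at the reactant end of the path, then -0.32 e on O4 at the transition state.

On the bond orders, N6-O4 has covered 66% of the way to its product bond order, and C3-O1 has covered 74% of the way to its product bond order. The forecaster's guess that N6-O4 would lead does not hold on this measure: C3-O1 is further along. For the migrating carbon, C7-N6 has covered 18% of the way to its product bond order, and C7-C8 has covered 18% of the way to its product bond order. Over the four bonds, the four forming and breaking bonds have made 44% of their change in bond order on average. The structure also has a synchronicity of 0.61 at the transition state. The blind forecast that the transition state would be central holds: the transition state is central.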